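The structures of `O=C[C:6]([CH:5]=[CH2:1])=[CH2:9].C/[N:4]=[CH:3]/c1ccncc1>>C[N:4]1[CH2:1][CH:5]=[C:6](C=O)[CH2:9][C@H:3]1c1ccncc1` show which groups stand on or next to the reacting atoms. C6 carries a formyl group and is bonded to C5 and to the methylene end C9, while C5 is bonded to the second methylene end, C1. The imine carbon C3 carries a hydrogen and a pyridine ring, and the imine nitrogen N4 carries a methyl group. The step drawn here, read from left to right, is a hetero-Diels-Alder reaction of a diene with a heterodienophile. Two bonds form, C9-C3 and C1-N4. C3-N4, C5-C1 and C9-C6 each drop to a single bond, and C6-C5 rises to a double bond. The product has a six-membered ring of N4, C1, C5, C6, C9 and C3, with the formyl group on C6 and the pyridine ring on C3. At the saddle point the reacting atoms form a ring of six atoms, and the shape is exo.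

The saddle point and the minima on both sides were optimised at B3LYP-D3(BJ)/def2-SVP, and every other level here is a single point on those geometries. How high is the barrier on these structures? What reaction energy belongs to the step, and how far do both numbers differ from level to level? What follows is electronic energy at B3LYP-D3(BJ)/def2-SVP in the gas phase, with each barrier counted from the separated molecules, wherever nothing else is named. The calculation gives a barrier of 13.8 kcal/mol above the separated molecules, in electronic energy at B3LYP-D3(BJ)/def2-SVP in the gas phase for this step. For the whole step it has a reaction energy of -35.4 kcal/mol between the separate, relaxed molecules of the two sides, in electronic energy at B3LYP-D3(BJ)/def2-SVP in the gas phase.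

The first exchange touches the basis set alone, with B3LYP-D3(BJ)/6-31G(d) as the new level. This single point gives a barrier of 13.8 kcal/mol above the separated molecules, in electronic energy at B3LYP-D3(BJ)/6-31G(d)//B3LYP-D3(BJ)/def2-SVP in the gas phase. The step as a whole carries a reaction energy of -34.3 kcal/mol between the separate, relaxed molecules of the two sides, in electronic energy at B3LYP-D3(BJ)/6-31G(d)//B3LYP-D3(BJ)/def2-SVP in the gas phase. Set against B3LYP-D3(BJ)/def2-SVP, B3LYP-D3(BJ)/6-31G(d)//B3LYP-D3(BJ)/def2-SVP moves the barrier, counted from the separated molecules, by 0.0 kcal/mol: the two values count as about the same; both barriers are in electronic energy in the gas phase.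

A second pair of single points, B3LYP/def2-SVP and B3LYP/6-31G(d), takes the two basis sets in turn. For the first of these the climb comes out as a barrier of 24.7 kcal/mol above the separated molecules, in electronic energy at B3LYP/def2-SVP//B3LYP-D3(BJ)/def2-SVP in the gas phase. The whole step then stands at a reaction energy of -26.1 kcal/mol between the separate, relaxed molecules of the two sides, in electronic energy at B3LYP/def2-SVP//B3LYP-D3(BJ)/def2-SVP in the gas phase. Set against B3LYP-D3(BJ)/def2-SVP, B3LYP/def2-SVP//B3LYP-D3(BJ)/def2-SVP raises the barrier, counted from the separated molecules, by 10.9 kcal/mol; both barriers are in electronic energy in the gas phase. For the second, the calculation has a barrier of 24.7 kcal/mol above the separated molecules, in electronic energy at B3LYP/6-31G(d)//B3LYP-D3(BJ)/def2-SVP in the gas phase. Its entry for the whole step is a reaction energy of -25.0 kcal/mol between the separate, relaxed molecules of the two sides, in electronic energy at B3LYP/6-31G(d)//B3LYP-D3(BJ)/def2-SVP in the gas phase. Set against B3LYP-D3(BJ)/def2-SVP, B3LYP/6-31G(d)//B3LYP-D3(BJ)/def2-SVP raises the barrier, counted from the separated molecules, by 10.9 kcal/mol; both barriers are in electronic energy in the gas phase.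

The last single point yields a barrier of 11.7 kcal/mol above the separated molecules, in electronic energy at PBE0-D3(BJ)/def2-SVP//B3LYP-D3(BJ)/def2-SVP in the gas phase. For the whole step it yields a reaction energy of -45.5 kcal/mol between the separate, relaxed molecules of the two sides, in electronic energy at PBE0-D3(BJ)/def2-SVP//B3LYP-D3(BJ)/def2-SVP in the gas phase. Set against B3LYP-D3(BJ)/def2-SVP, PBE0-D3(BJ)/def2-SVP//B3LYP-D3(BJ)/def2-SVP lowers the barrier, counted from the separated molecules, by 2.1 kcal/mol; both barriers are in electronic energy in the gas phase.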